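`Fc1cccc([C@@H:8]2[CH:5]=[CH:6][O:7]2)c1`

The bonds to look at are O7-C8, O7-C6, C5-C8 and C6-C5 in this step: `Fc1cccc([C@@H:8]2[CH:5]=[CH:6][O:7]2)c1>>Fc1cccc(/[CH:8]=[CH:5]/[CH:6]=[O:7])c1`. The step drawn here, read from left to right, is a four-electron ring opening of a 2H-oxete. The reactant is a four-membered ring of one oxygen and three carbons: O7 is bonded to C6 and to C8, and C5 and C6 share the double bond of the ring. C8 is the one saturated ring carbon. It bears a hydrogen and a meta-fluorophenyl group, and it is a stereocentre as drawn. C5 and C6 bear one hydrogen each. The product is an open chain, an unsaturated aldehyde with the aryl group at the end opposite the carbonyl. O7-C8 breaks, and O7 becomes the carbonyl oxygen on C6: O7-C6 rises to a double bond. C6-C5 drops to a single bond. C5-C8 rises to a double bond, drawn trans, with the aryl group and C6 on opposite sides of it, and C8 is then a stereocentre no longer. Barriers are heights above the reactant at its lowest located minimum; all barriers rest on electronic energies from B3LYP-D3(BJ)/def2-SVP; no structure was relaxed in a solvent model: each such model acts on the gas-phase geometries as they are. For this step the calculation gives a barrier of 17.1 kcal/mol in the gas phase and of 16.3 kcal/mol in a conductor-like polarizable continuum model of toluene, and the shift is -0.8 kcal/mol. In the class as counted, 318 steps, the barrier shifts by a median of -0.9 kcal/mol, in eight of ten steps by -1.3 kcal/mol to -0.4 kcal/mol; this step is one of the counted; it lies within that span. For a further step that belongs to this class, to get the barrier in the conductor-like model of toluene, take 0.9 kcal/mol off the one in the gas phase, the margin being 0.5 kcal/mol (so far does the span reach from its median); the margin is as wide as the shift scatters in the class and says nothing of a model's accuracy; more than half of the median shift is margin here (0.5 kcal/mol of 0.9 kcal/mol): the direction carries to a further step, the size much less so. Carried out on this step, the rule gives 17.1 kcal/mol less 0.9 kcal/mol, that is 16.2 kcal/mol; the calculation in the conductor-like model of toluene gives 16.3 kcal/mol; the gap, 0.1 kcal/mol, lies inside the margin; had nothing been taken off, 0.8 kcal/mol would lie between the two.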